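Look at which groups sit on or next to the reacting atoms in this reaction as drawn: `C/[N+:8]([CH2-:1])=[CH:7]\C#N.CN(C)[CH:2]=[CH2:6]>>CN(C)[C@@H:2]1[C@H:7](C#N)[N:8](C)[CH2:1][CH2:6]1`. As drawn, from left to right, this step is a 1,3-dipolar cycloaddition of an azomethine ylide to an alkene. What does the ylide, `[CH2-:1]/[N+:8](C)=[CH:7]/C#N`, carry? Its three reacting atoms run C1, N8, C7. C1 is a methylene end with the formal negative charge and two hydrogens. N8, in the middle, has the formal positive charge and a methyl group. C7 stands at the other end, double-bonded to N8, and it bears one hydrogen and a cyano group. You see, then, one unsubstituted end and one end with a substituent. And the alkene, `[CH2:6]=[CH:2]N(C)C`? Here too you have one end of each kind. C6 is a methylene end with two hydrogens. C2 bears one hydrogen and a dimethylamino group, bonded through the nitrogen of that group. Which atoms join up? C7 bonds to C2, and C1 bonds to C6. Two bonds form, then: C7-C2 links the two substituted ends, and C1-C6 links the two methylene ends. C2-C6 and C7-N8 each drop to a single bond. What do you have in the product, `CN(C)[C@H:2]1[CH2:6][CH2:1][N:8](C)[C@H:7]1C#N`? A new five-membered ring, made of N8, C1, C6, C2 and C7. C2 now bears the dimethylamino group and C7 the cyano group, on neighbouring ring atoms, and each keeps one hydrogen and is drawn with a defined configuration. N8 is a neutral ring nitrogen with its methyl group, and the product carries no formal charge. Both barriers are electronic energies in the gas phase, counted from the complex of the two partners, on geometries from B3LYP-D3(BJ)/def2-SVP. This step's numbers are for its endo transition state. From the separated molecules this step's barrier at M06-2X/def2-TZVP reads 5.6 kcal/mol; they first bind to a complex 5.1 kcal/mol below them, and from that complex the barriers here are counted. At M06-2X/def2-TZVP this step's barrier is 10.7 kcal/mol, at ωB97M-V/def2-TZVP 10.5 kcal/mol: a move by -0.2 kcal/mol. For that change the class's median is -0.3 kcal/mol over 308 steps computed alike; eight of ten lie between -0.6 kcal/mol and +0.2 kcal/mol; this step lies inside that span. Between M06-2X/def2-TZVP and ωB97M-V/def2-TZVP the class's median move is small, -0.3 kcal/mol: on a next step of this class computed alike it is the allowance that counts: 0.5 kcal/mol around the barrier at M06-2X/def2-TZVP with the median added, as in eight of ten or more of these steps. For this step the sum is 10.4 kcal/mol and the barrier at ωB97M-V/def2-TZVP 10.5 kcal/mol: 0.1 kcal/mol apart, within the allowance; taken as it is, the barrier at M06-2X/def2-TZVP misses that at ωB97M-V/def2-TZVP by 0.2 kcal/mol; this step is one of the 308 steps counted.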